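`[CH:4]#[N+:7][CH2-:3].C[C:6](C)=[N:8]C1CC1`

What happens to this ring-forming step when the cyclopropyl group on N8 is replaced by a 2-furyl group?

That swap is the single change, and everything else stays as drawn. One molecule is the same in both reactions, `[CH:4]#[N+:7][CH2-:3]`, with C4 at one end, N7 in the middle and C3 at the other end. The other molecule is `CC(C)=NC1CC1` in the cyclopropyl member and `CC(C)=Nc1ccco1` in the 2-furyl member. The whole cyclopropyl reaction, with its atoms labelled, is `[CH:4]#[N+:7][CH2-:3].C[C:6](C)=[N:8]C1CC1>>C[C:6]1(C)[CH:4]=[N:7][CH2:3][N:8]1C1CC1`, and the 2-furyl reaction is `[CH:4]#[N+:7][CH2-:3].C[C:6](C)=[N:8]c1ccco1>>C[C:6]1(C)[CH:4]=[N:7][CH2:3][N:8]1c1ccco1`.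

Let us read the labels off the drawing. The double bond of the varied molecule joins C6 to N8, and C6 carries two methyl groups. Two new bonds form: C4-C6 and C3-N8. C6-N8 drops to a single bond, and C4-N7 drops from a triple to a double bond. The product of the cyclopropyl member, `CC1(C)C=NCN1C1CC1`, holds a five-membered ring.

The changed group sits directly on N8, an atom that gains a bond in this step. That leaves two things to ask. How high is the barrier with each group? And how far has each new bond come at the transition state?

Begin with the barrier. Unless the sentence names something else, read every energy as electronic energy at ωB97M-V/def2-TZVP on geometries from B3LYP-D3(BJ)/def2-SVP in the gas phase and every barrier as measured from the separated molecules. In the calculation, going from the cyclopropyl member to the 2-furyl member lowers the barrier in electronic energy above the separated molecules at ωB97M-V/def2-TZVP//B3LYP-D3(BJ)/def2-SVP in the gas phase by 2.6 kcal/mol, from 9.1 kcal/mol to 6.5 kcal/mol. Alongside it, the barrier in electronic energy above the separated molecules at B3LYP-D3(BJ)/def2-SVP in the gas phase for the cyclopropyl member, 7.3 kcal/mol, is higher than that for the 2-furyl member, 5.8 kcal/mol.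

Now look at each transition state, one bond at a time. The bond orders are of Wiberg's kind, in the IAO basis, at B3LYP-D3(BJ)/def2-SVP. The group stands on N8. The bond to ask about next is C3-N8. The share of its change in bond order that C3-N8 has made at the transition state of the 2-furyl member, 18%, is smaller than that at the transition state of the cyclopropyl member, 26%. Then comes C4-C6, the bond at C6, on the other side of the double bond. The share of its change in bond order that C4-C6 has made at the transition state of the 2-furyl member, 38%, is larger than that at the transition state of the cyclopropyl member, 27%. Seen within each member, C4-C6 and C3-N8 are about equally far along at the transition state of the cyclopropyl member, and at the transition state of the 2-furyl member, C4-C6 is further along than C3-N8.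

And the two bonds as a pair? The mean share of their change in bond order that the two forming bonds have made at the transition state of the cyclopropyl member, 26%, and that at the transition state of the 2-furyl member, 28%, are about the same, and the transition state is early in both members. How evenly do they change? The synchronicity at the transition state of the 2-furyl member, 0.64, is smaller than that at the transition state of the cyclopropyl member, 0.98. Where does each step end? As computed, the reaction energy in electronic energy between the separate, relaxed molecules of the two sides at ωB97M-V/def2-TZVP//B3LYP-D3(BJ)/def2-SVP in the gas phase for the cyclopropyl member, -64.5 kcal/mol, is higher than that for the 2-furyl member, -65.9 kcal/mol.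

Does the progress of C4-C6 go along with the barrier here?

In this pair the lower barrier in electronic energy above the separated molecules at ωB97M-V/def2-TZVP//B3LYP-D3(BJ)/def2-SVP in the gas phase goes with the larger share of its change in bond order that C4-C6 has made at the transition state.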